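`[CoH:3]<-1(<-[C-]#[O+])(<-[C-:1]#[O+])(<-[CH2:4]=[CH:5]1CN1CC[C@H](O)[C@@H](N2CCN(CC2)c2ccccc2)C1)<-[C-]#[O+]`

On both sides of the step the piperidine ring with its hydroxyl group and its phenylpiperazine stays untouched, and C5 stays on cobalt, tied through a methylene group to the ring nitrogen. The step runs as follows: `[CoH:3]<-1(<-[C-]#[O+])(<-[C-:1]#[O+])(<-[CH2:4]=[CH:5]1CN1CC[C@H](O)[C@@H](N2CCN(CC2)c2ccccc2)C1)<-[C-]#[O+]>>[Co:3](<-[C-]#[O+])([C@@H:5]([CH3:4])CN1CC[C@@H]([C@@H](N2CCN(c3ccccc3)CC2)C1)O)(<-[C-:1]#[O+])<-[C-]#[O+]`. An arrow in the drawing shows a ligand atom that lends electrons to the metal, and neighbouring carbons with arrows are held side-on as one unit. What happens here is a hydride shift from cobalt to the end carbon of a bound alkene. In the starting complex Co3 bears three carbon monoxide ligands. H3 and the side-on alkene of C4 and C5 fill the other sites on Co3. OrbMol v2 (a neural network potential) supplied both geometries and energies; OrbMol v2 imitates ωB97M-V/def2-TZVPD, and a small network taught at that level on similar steps corrected energies and geometries alike. At the start C1 stands opposite H3 on Co3, and at the end it stands beside H3. The alkene starts turned across the bond from Co3 to H3 and must line up on the way.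

The forecaster was given the drawing, the kind of step, the method and a note on the starting form, but no number. The forecaster reasoned that the carbonyl at C1 kept H3 hydridic and mobile (probably a mistake as to hydridic character, which a π-accepting carbonyl tends to lower), and that the alkene had to turn about its axis to the metal before H3 could reach C4. It judged that the three carbonyls left the alkene only limited back-donation and mistakenly took this to make turning harder (less back-donation makes it easier), so it expected that this turn would cost a fair amount and make up most of the barrier, while the hydrogen shift itself would be very easy. It expected the alkyl group on C5 to add some crowding and, by making the alkene a better donor, to make the turn somewhat costlier; the donor argument is also mistaken, since back-donation to the alkene, rather than donation from it, resists the turn. For the end form it reasoned that a hydrogen on the new methyl group would lean in and partly fill the vacant site, while the amine sat too close to chelate comfortably and the hydroxyl too far away. It weighed the new carbon-hydrogen bond and the strong metal-alkyl bond against the lost metal-hydride and alkene bonds, and expected a modestly downhill step. From a downhill step and a mobile hydride it concluded that the saddle point came early in the hydrogen transfer, with the bond from cobalt to hydrogen only slightly stretched and the gap between C4 and H3 still wide.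

The path runs from the first minimum through the transition state to the second minimum. C4-H3 forms, and Co3-H3 and Co3-C4 pass into an agostic contact. In the first minimum Co3-H3 is 1.46 Å, at the saddle point 1.49 Å, in the second minimum 1.75 Å. At the transition state C4-H3 is 1.70 Å, in the second minimum 1.17 Å. At the transition state Co3-C4 measures 2.14 Å; it is 2.08 Å in the first minimum and 2.21 Å in the second minimum. At the saddle point Co3-C5 is 2.09 Å, in the second minimum 1.96 Å. In the first minimum C5-C4 is 1.39 Å, at the transition state 1.39 Å, in the second minimum 1.50 Å. Co3-C1 is 1.78 Å at the saddle point, against 1.84 Å in the first minimum and 1.79 Å in the second minimum. The angle Co3-H3-C4 is 84° in the transition state. At the end H3 and C4 are held by Co3 in an agostic contact that is not drawn. Gas-phase electronic energy is meant, counted from the starting form. This step has an activation barrier of 7.8 kcal/mol. The barrier is that of one initial conformer. The final form faces a barrier that comes to 10.2 kcal/mol for the way back. Counted from the start, the final form is 2.4 kcal/mol lower. Zero-point energy is left out of the electronic energies, while a hydrogen moves in this step. For the barrier the forecast came to 9.0 kcal/mol, 1.2 kcal/mol too high, and the guess for end minus start, -7.0 kcal/mol, proved 4.6 kcal/mol too low. The guess of 1.70 Å for C4-H3 in the transition state met the computed value, and the guess for Co3-H3 in the transition structure, 1.53 Å, turned out 0.04 Å too long. The complex was computed as a singlet throughout. One arrangement of the ligands was computed. No other reactive group of the molecule was examined. Only this one step of the cycle was computed. The calculation did not choose which carbon ends on cobalt; the drawing set it.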